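`O=[C:1]1[O:11][C@@H:10]2[CH:9]=[CH:2][C@@:4]1(F)[CH:6]=[C:3]2C1CC1`

The fluorine atom sits on C4, a bridgehead carbon that also carries the carbonyl carbon C1. The other bridgehead, C10, carries one hydrogen and the ring oxygen O11. The cyclopropyl group stands on C3, next to C10, and the carbocycle holds two double bonds, C2-C9 and C6-C3. The step as drawn runs `O=[C:1]1[O:11][C@@H:10]2[CH:9]=[CH:2][C@@:4]1(F)[CH:6]=[C:3]2C1CC1>>O=[C:1]=[O:11].F[c:4]1[cH:2][cH:9][cH:10][c:3](C2CC2)[cH:6]1`. The step drawn here, read from left to right, is a retro-Diels-Alder loss of carbon dioxide from the bicyclic adduct of a 2-pyrone and an alkyne. As drawn, C4-C1 and C10-O11 break. C1 departs with O11 as `O=C=O`, and the carbocycle becomes the ring of `Fc1cccc(C2CC2)c1`.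

The forecaster reasoned that the two bridgehead sigma bonds would be traded for a second carbonyl pi bond in carbon dioxide and the stabilisation of a benzene ring. It expected a downhill step for that reason. The forecaster also reasoned that part of this gain would be felt at the saddle point and that this would keep the barrier down.

How high is the climb? Throughout, energies are given in electronic energy at ωB97M-V/def2-TZVP//B3LYP-D3(BJ)/def2-SVP in the gas phase, unless something else is named, and a barrier is counted from the reactant at its lowest located minimum. The calculation finds a barrier of 19.3 kcal/mol in electronic energy above the reactant at its lowest located minimum at ωB97M-V/def2-TZVP//B3LYP-D3(BJ)/def2-SVP in the gas phase. The blind forecast of 27.0 kcal/mol for the barrier in electronic energy above the reactant at its lowest located minimum at ωB97M-V/def2-TZVP//B3LYP-D3(BJ)/def2-SVP in the gas phase came out 7.7 kcal/mol too high.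

Zero-point energy comes next, with a barrier of 17.7 kcal/mol in electronic energy with zero-point energy above the reactant at its lowest located minimum at ωB97M-V/def2-TZVP//B3LYP-D3(BJ)/def2-SVP in the gas phase. Going from electronic energy to electronic energy with zero-point energy at B3LYP-D3(BJ)/def2-SVP in the gas phase lowers the barrier, counted from the reactant at its lowest located minimum, by 1.6 kcal/mol. Enthalpy is the following kind, and it shows a barrier of 17.8 kcal/mol in enthalpy above the reactant at its lowest located minimum at ωB97M-V/def2-TZVP//B3LYP-D3(BJ)/def2-SVP in the gas phase. Going from electronic energy to enthalpy at B3LYP-D3(BJ)/def2-SVP in the gas phase lowers the barrier, counted from the reactant at its lowest located minimum, by 1.5 kcal/mol.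

The free energy of activation is the difference in free energy between the transition state and the reactant, with the vibrational and thermal terms of both included. The harmonic treatment yields a barrier of 17.4 kcal/mol in free energy (harmonic, 1 atm) above the reactant at its lowest located minimum at ωB97M-V/def2-TZVP//B3LYP-D3(BJ)/def2-SVP in the gas phase. Going from electronic energy to free energy (harmonic, 1 atm) at B3LYP-D3(BJ)/def2-SVP in the gas phase lowers the barrier, counted from the reactant at its lowest located minimum, by 1.9 kcal/mol. The other standard state gives a barrier of 17.4 kcal/mol in free energy (harmonic, 1 M) above the reactant at its lowest located minimum at ωB97M-V/def2-TZVP//B3LYP-D3(BJ)/def2-SVP in the gas phase. Treating the low modes after Grimme yields a barrier of 17.5 kcal/mol in free energy (low modes after Grimme, 1 atm) above the reactant at its lowest located minimum at ωB97M-V/def2-TZVP//B3LYP-D3(BJ)/def2-SVP in the gas phase. Going from electronic energy to free energy (low modes after Grimme, 1 atm) at B3LYP-D3(BJ)/def2-SVP in the gas phase lowers the barrier, counted from the reactant at its lowest located minimum, by 1.8 kcal/mol. Its counterpart at the other standard state is a barrier of 17.5 kcal/mol in free energy (low modes after Grimme, 1 M) above the reactant at its lowest located minimum at ωB97M-V/def2-TZVP//B3LYP-D3(BJ)/def2-SVP in the gas phase.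

The minimum at the reactant end of the path is a starting point of its own. Counted from there, the saddle point stands at a barrier of 19.3 kcal/mol in electronic energy above the minimum at the reactant end of the path at ωB97M-V/def2-TZVP//B3LYP-D3(BJ)/def2-SVP in the gas phase.

That leaves where the step leads. The path ends with a reaction energy in electronic energy between the minima at the two ends of the path at ωB97M-V/def2-TZVP//B3LYP-D3(BJ)/def2-SVP in the gas phase that comes to -50.0 kcal/mol. The step has a reaction energy in electronic energy between the minima at the two ends of the path at B3LYP-D3(BJ)/def2-SVP in the gas phase that comes to -55.9 kcal/mol. The two sides show a reaction energy in electronic energy between the separate, relaxed molecules of the two sides at ωB97M-V/def2-TZVP//B3LYP-D3(BJ)/def2-SVP in the gas phase that comes to -46.7 kcal/mol. The blind forecast of -28.0 kcal/mol for the reaction energy in electronic energy between the separate, relaxed molecules of the two sides at ωB97M-V/def2-TZVP//B3LYP-D3(BJ)/def2-SVP in the gas phase came out 18.7 kcal/mol too high.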